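`[Pd+:1]<-1<-2([c:4]3nc(C(=O)N/C(N)=N/[H])c(N)nc3NCCC#N)(<-[CH2:3]=[CH2:6]2)<-[P:2](CCC[P:5]1(C)C)(C)C`

We begin with the organic partner, a pyrazine ring bonded through its carbon C4 to Pd1, with an amino group, an acylguanidine and a cyanoethylamino chain on its other ring carbons. Let us put the step on the board.

`[Pd+:1]<-1<-2([c:4]3nc(C(=O)N/C(N)=N/[H])c(N)nc3NCCC#N)(<-[CH2:3]=[CH2:6]2)<-[P:2](CCC[P:5]1(C)C)(C)C>>[Pd+:1]<-1<-2([CH2:3][CH2:6][c:4]13nc(C(=O)N/C(=N/[H])N)c(N)nc3NCCC#N)<-[P:5](C)(C)CCC[P:2]2(C)C`

The drawing shows an insertion of an alkene into a bond between cationic palladium and an aryl carbon. Ethene sits on the same metal, held side-on through C3 and C6. The source of both geometries and energies is a neural network potential named OrbMol v2. In the starting complex Pd1 carries bis(dimethylphosphino)propane. The whole bears a single positive charge overall, with no counterion. At the start C4 stands across Pd1 from P2, at the end C3 from P5; forms with the ligands rearranged were left out. The alkene starts in the plane of the other ligands, so no turn from an upright form is in the barrier. As drawn, C4-C6 forms, Pd1-C6 breaks, C3-C6 drops from a double to a single bond, Pd1-C3 becomes a σ bond and Pd1-C4 loosens. At the end C4 still fills a site on Pd1, and the drawing gives this looser hold as an arrow.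

The forecaster was given the drawing, the kind of step, the method and a note on the starting form, but no number. The forecaster read the wide bite of the chelate on the small, strongly donating diphosphine as pushing C4 toward C6, and took the cationic metal to be electrophilic. The amino groups made the diazine ring electron-rich, and an electron-rich aryl was judged to migrate readily. Turned roughly perpendicular to the plane, the ring was thought to avoid the methyl groups on phosphorus, while the ortho nitrogen, the secondary amine and the distant acylguanidine added little hindrance. From all this the forecaster judged the barrier to be typical of the cationic class. The saddle was pictured as a compact cyclic arrangement, with C4 still clearly bound to Pd1, stretched only slightly beyond a normal bond, and the new bond between C4 and C6 well advanced. The forecaster weighed a strong carbon-carbon bond and a metal-alkyl bond against the lost metal-alkene and metal-aryl bonds, and with the ipso contact weaker than a bound alkene settled on moderate exothermicity.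

Now we walk the path, starting with the forming bond. C4-C6 is 2.62 Å in the starting form, 2.02 Å at the top of the barrier and 1.52 Å in the final form. For C4-C6 at the transition state the guess stood at 2.03 Å, 0.01 Å too long. What happens on the metal side of C4? Pd1-C4 goes from 2.06 Å in the starting form to 2.14 Å at the top of the barrier. On Pd1-C4 in the transition state the forecaster named 2.11 Å, which is 0.03 Å too short. Then we look at the ethene carbons. At the top of the barrier Pd1-C6 measures 2.36 Å; it is 2.35 Å in the starting form and 2.70 Å in the final form. At the top of the barrier C3-C6 comes to 1.42 Å; it is 1.36 Å in the starting form and 1.52 Å in the final form. Pd1-C3 goes from 2.13 Å at the top of the barrier to 2.06 Å in the final form. And the phosphorus atoms? Pd1-P2 goes from 2.37 Å through 2.29 Å at the top of the barrier to 2.23 Å. Pd1-P5 reads 2.32 Å at the top of the barrier, against 2.29 Å in the starting form and 2.38 Å in the final form. The angle P2-Pd1-P5 is 93° in the starting form, 94° at the top of the barrier and 96° in the final form.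

OrbMol v2 approximates ωB97M-V/def2-TZVPD, and a small network taught at this level on similar steps corrected its electronic energies. We now go to the energies. The scale is gas-phase electronic energy, from the first minimum. We find a 7.3 kcal/mol barrier. The barrier rests on a single initial conformer. The forecast of 14.5 kcal/mol for the barrier lay 7.2 kcal/mol too high. The step ends 16.7 kcal/mol below its start. For the end minus the start the forecast came to -9.0 kcal/mol, 7.7 kcal/mol too high. That leaves a return barrier of 24.0 kcal/mol. This is one step of the cycle, from a complex treated as formed.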